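Take `[CH:3]#[N+:9][S-:4]`, replace the hydrogen on C3 by a cyanomethyl group, and you have `N#CC[C:3]#[N+:9][S-:4]`. That is the whole change between the two reactions. Both partners meet the same ring, `CO[C:8]1=[CH:5]CCC1=O`, which has a methoxy group on C8 and a ketone carbon next to C8.

Here is the cyanomethyl member as drawn: `N#CC[C:3]#[N+:9][S-:4].CO[C:8]1=[CH:5]CCC1=O>>CO[C@@:8]12C(=O)CC[C@@H:5]1[S:4][N:9]=[C:3]2CC#N`. And here is the hydrogen member: `[CH:3]#[N+:9][S-:4].CO[C:8]1=[CH:5]CCC1=O>>CO[C@:8]12C(=O)CC[C@H:5]1[S:4][N:9]=[CH:3]2`. Can you see which bonds are new? Two bonds form, C3-C8 and S4-C5, the C3-N9 triple bond drops to a double bond, and the carbon-carbon double bond of the ring, C8-C5, drops to a single bond. Each product is drawn with two five-membered rings that share one bond.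

So where does the change sit? Directly on C3, an atom that gains a bond in this step. That leaves you with some open questions. What does the group do to the barrier? What happens at C3-C8, and what at S4-C5? What happens to the charge on C3?

Start with the energy. The setting, unless another is named: electronic energy, ωB97M-V/def2-TZVP//B3LYP-D3(BJ)/def2-SVP, the gas phase, with a barrier measured from the separated molecules. In the calculation, from the hydrogen member to the cyanomethyl member the barrier in electronic energy above the separated molecules at ωB97M-V/def2-TZVP//B3LYP-D3(BJ)/def2-SVP in the gas phase goes down by 7.7 kcal/mol, from 11.8 kcal/mol to 4.1 kcal/mol.

Now turn to the two transition states. By bond order is meant the Wiberg bond order in the IAO basis, by charge the IAO charge, at B3LYP-D3(BJ)/def2-SVP. Where on the path do they stand? The transition state is early in both members.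

Take C3-C8 now, the bond at the changed atom, and then S4-C5. How far has each come in the two members? The two members are about the same in the share of its change in bond order that C3-C8 has made, the share of its change in bond order that S4-C5 has made, the charge on S4 and the charge on C8, all at the transition state.

Where, then, do you look next? Look at C3 itself, the atom that carries the group: the charge on C3 at the transition state of the hydrogen member, -0.07 e, is more negative than that at the transition state of the cyanomethyl member, 0.12 e. Now go to the other new bond and its ring carbon. What sits on C5? The calculation has -0.14 e on C5 at the transition state of the hydrogen member, beside -0.16 e on C5 at the transition state of the cyanomethyl member.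

And where does the step end? The reaction energy in electronic energy between the separate, relaxed molecules of the two sides at ωB97M-V/def2-TZVP//B3LYP-D3(BJ)/def2-SVP in the gas phase for the hydrogen member, -43.7 kcal/mol, is higher than that for the cyanomethyl member, -50.2 kcal/mol.

One more look at the barriers, this time with the method that produced the geometries: the barrier in electronic energy above the separated molecules at B3LYP-D3(BJ)/def2-SVP in the gas phase for the cyanomethyl member, -1.1 kcal/mol, is lower than that for the hydrogen member, 6.5 kcal/mol.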